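Start with what sits at the reacting atoms in `C[N:9](C)[O:3][CH2:1]O>>C[N+:9](C)([O-:3])[CH2:1]O`: C1 is a methylene carbon bearing a hydroxyl group, O3 is the oxygen joining C1 to N9, and N9 carries two methyl groups. What changes in this step is this: a carbon-nitrogen bond forms and a carbon-oxygen bond breaks; the class of this step holds steps that start from one molecule, taken from two public data sets and computed anew, that share one pattern of such changes with it. For the class it counts which bonds change and which of them share an atom, nothing else in the molecule; no member has more than 10 non-hydrogen atoms. The reactant is an open chain of six non-hydrogen atoms, with single bonds throughout and no formal charge anywhere. N9 has three bonds as drawn, to the two methyl carbons and to O3. O3 has two bonds, one to N9 and one to C1. C1 has four neighbours: O3, the hydroxyl oxygen and two hydrogens. C1 and N9 are not bonded to each other, but both are bonded to O3, so the new bond joins two neighbours of one atom. Both changes fall on C1: C1-O3 breaks and C1-N9 forms. The hydroxymethyl group thereby ends up on N9, one atom along the chain from where it started, and the product is an isomer of the reactant. That product is an amine oxide: new in it is C1-N9, N9 now bears a positive charge, and O3, now bonded to N9 alone, bears a negative charge. Barriers from the minimum at the reactant end of the path, in electronic energy, in the gas phase, on geometries optimised at B3LYP-D3(BJ)/def2-SVP. -2.1 kcal/mol: by so much this step's barrier moves from M06-2X/def2-TZVP, 71.0 kcal/mol, to ωB97M-V/def2-TZVP, 68.9 kcal/mol. In its class, 120 steps computed alike, the same change comes to -2.3 kcal/mol in the median and to between -3.1 kcal/mol and -0.2 kcal/mol in eight of ten: this step lies inside that span. The barrier at ωB97M-V/def2-TZVP of a next step computed alike is estimated by its barrier at M06-2X/def2-TZVP with the class's median added, give or take 2.1 kcal/mol: it held in eight of ten or more of these steps. Left as it stands, this step's 71.0 kcal/mol at M06-2X/def2-TZVP lies 2.1 kcal/mol from its barrier at ωB97M-V/def2-TZVP; with the median added the sum reads 68.7 kcal/mol and misses by 0.2 kcal/mol: within the allowance. This step is itself among the 120 steps counted.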